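`C[N+:2](C)([C@@H:1](c1ccccc1)[CH:8]=[CH2:5])[O-:6]>>C[N:2](C)[O:6][CH2:5]/[CH:8]=[CH:1]/c1ccccc1`

`CC(C)[C@H:1]([CH:8]=[CH2:5])[N+:2](C)(C)[O-:6]>>CC(C)/[CH:1]=[CH:8]/[CH2:5][O:6][N:2](C)C`

Taken from left to right as drawn, each of the two reactions is a [2,3]-Meisenheimer rearrangement of an allylic amine oxide.

The phenyl member and the isopropyl member share one reacting frame: a nitrogen, N2, carrying two methyl groups and an oxygen, O6, and a chain of three carbons, C1, C8 and C5. On the left-hand side of each stands the amine oxide: N2 bears a positive formal charge, O6 a negative one, and N2 is bonded to C1, which carries a vinyl unit, C8 double-bonded to the terminal methylene carbon C5. On the right-hand side of each stands a neutral open-chain molecule in which the dimethylamino nitrogen N2 is bonded to O6, O6 to the methylene carbon C5, and C5 to C8, with the double bond between C8 and C1 drawn trans. The right-hand side has a new bond, C5-O6, and C1-N2 is lost. C5-C8 drops to a single bond, and C8-C1 rises to a double bond. The one group that is changed stands on C1: a phenyl ring in the phenyl member, an isopropyl group in the isopropyl member. On each side it sits on an atom whose bonds change: on the left-hand side C1 also holds N2, on the right-hand side C1 is one end of the double bond to C8.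

Right-hand side less left-hand side, taken between the reactant and the product, each at its lowest located minimum: that is either member's reaction energy; what is compared throughout is the electronic reaction energy at B3LYP-D3(BJ)/def2-SVP; which member has the lower, that is the more negative, reaction energy is said only for differences above 1.0 kcal/mol; reactants and products keep their gas-phase structures, and the solvent model is applied to these in a single-point calculation. In the gas phase the phenyl member shows a reaction energy of -18.4 kcal/mol, the isopropyl member one of -17.4 kcal/mol; the two differ by 1.0 kcal/mol: too close to call. For the reaction energy in a conductor-like polarizable continuum model of toluene the calculation returns -15.5 kcal/mol for the phenyl member and -14.1 kcal/mol for the isopropyl member; the two differ by 1.4 kcal/mol, with the phenyl member the lower. The difference, the isopropyl member's reaction energy less the phenyl member's, is what a formal exchange would cost or give: the isopropyl member's reaction forwards together with the phenyl member's backwards. From the gas phase to the conductor-like model of toluene, +2.9 kcal/mol is the shift of the phenyl member's reaction energy and +3.3 kcal/mol that of the isopropyl member's; the difference reads +1.0 kcal/mol in the gas phase and +1.4 kcal/mol in the conductor-like model of toluene and so changes by 0.4 kcal/mol. From 81 reactions of this class 128 pairs were formed and counted: a pair's difference changes by a median of 0.4 kcal/mol, against 3.6 kcal/mol for a reaction energy alone, both as sizes; in eight pairs out of ten the change is 0.7 kcal/mol or less; a lower member can be named in the gas phase in 81 pairs: in the conductor-like model of toluene the same member is lower in 77, the other in none, and the call is too close in 4; this pair is one of the pairs counted for the class. On a further pair from this class, the difference in the gas phase serves as the estimate in the conductor-like model of toluene, to within 0.7 kcal/mol eight times out of ten; the ranking is kept in 77 of 81 ranked pairs; one reaction energy alone shifts by 3.6 kcal/mol in the median, at least double the 0.4 kcal/mol of a difference; whether the continuum model is right in itself, these counts do not say. Carried over unchanged, this pair's difference would be off by 0.4 kcal/mol, within the 0.7 kcal/mol allowed; the call is too close in the gas phase; in the conductor-like model of toluene the lower reaction energy belongs to the phenyl member.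

How often such an estimate holds was counted on some computed cases of the class; for further cases it may hold less often.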